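Read from the structures, `N#C[C:7]1=[CH:5]CCC1=O.C[C:9](=[O:8])[O:3][OH:1]>>N#C[C@:7]12C(=O)CC[C@H:5]1[O:1]2.C[C:9]([OH:8])=[O:3]` places its groups on the two carbons of a ring alkene: C7 carries the cyano group and is bonded to the ketone carbon of the five-membered ring, and C5 carries one hydrogen and is bonded to a ring methylene. The other partner, `C[C:9](=[O:8])[O:3][OH:1]`, has a peroxide unit: O1 bears H1 and is bonded to O3, and O3 is bonded to the carbon C9, which also bears the methyl group and the doubly bonded oxygen O8. Along this partner the atoms H1, O1, O3, C9 and O8 make a chain of five, with the hydrogen at one end and the carbonyl oxygen at the other. On the product side, `N#C[C@@:7]12[O:1][C@@H:5]1CCC2=O` has O1 bonded to both C7 and C5, in a three-membered ring that shares the C7-C5 bond with the five-membered ring, and the cyano group stays on C7. The other product, `C[C:9](=[O:3])[OH:8]`, has the former H1 on O8 and a carbon-oxygen double bond to O3.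

Three bonds form in this step: C7-O1, C5-O1 and H1-O8. Two break: O1-H1 and O1-O3. C7-C5 drops to a single bond, O3-C9 rises to a double bond, and C9-O8 drops to a single bond. The carbonyl group of the partner thus changes its oxygen, from O8 on the reactant side to O3 on the product side. O1 passes from the peroxide unit to the alkene carbons, and H1 passes to O8 in the same step.

No structure was relaxed in a solvent: each number there rests on single points at the gas-phase geometries and is set against the gas phase; energies are electronic, at B3LYP-D3(BJ)/def2-SVP, the barrier counted from the complex of the two partners; 0.5 kcal/mol or less counts as about the same. The calculation gives this oxygen transfer a barrier of 21.7 kcal/mol in the gas phase. Acetonitrile raises the barrier by 0.5 kcal/mol in the conductor-like model and raises it by 0.7 kcal/mol in SMD: the first counts as about the same as in the gas phase. Toluene raises the barrier by 0.2 kcal/mol in the conductor-like model and raises it by 0.3 kcal/mol in SMD: both count as about the same as in the gas phase. In the conductor-like model the barrier comes out about the same in acetonitrile and in toluene: 0.3 kcal/mol apart. Charges are IAO charges. The named atoms are C7 and C5 of the ring alkene, O1, O3 and H1 of the peroxide unit, and C9 and O8 of its carbonyl group, and at them C7-O1, C5-O1 and H1-O8 form, O1-H1 and O1-O3 break, O3-C9 rises to a double bond, and C7-C5 and C9-O8 drop to single bonds. At the transition state the named atoms bear 0.15 e more charge, signs aside, than at the reactant end of the path. Take 100 steps computed alike whose named atoms bear over 0.10 e more charge, signs aside, at the transition state: acetonitrile in the conductor-like model lowers the barrier in 62 of them, leaves it about the same in 21 and raises it in 17; this step is among the 21 with about the same barrier; in SMD acetonitrile raises this step's barrier.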